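`CC(C)[S@@:4](=O)[O:2][C:6](C)(C)[C:5]#[CH:7]`

Notes to self on this sulfur-to-carbon shift. S4 carries an isopropyl group, an unlabelled doubly bonded oxygen and O2, and it is drawn as a stereocentre. O2 links S4 to C6, which bears two methyl groups and no hydrogen. The fourth neighbour of C6 is C5, the inner carbon of a terminal alkyne, and the outer carbon C7 bears the one alkyne hydrogen. The reaction as drawn: `CC(C)[S@@:4](=O)[O:2][C:6](C)(C)[C:5]#[CH:7]>>CC(C)[S:4](=O)([CH:7]=[C:5]=[C:6](C)C)=[O:2]`. The step drawn here, read from left to right, is a [2,3] rearrangement of a propargyl sulfinate to an allenyl sulfone. The chain S4, O2, C6, C5, C7 has C7 and S4 at its two ends, and at the saddle point these reacting atoms form a ring of five atoms. C7-S4 forms as the new bond to sulfur. C6-O2 breaks. O2-S4 rises to a double bond and C5-C6 rises to a double bond, while C7-C5 is triple in the reactant and double in the product. The product is a sulfone: S4 now bears two doubly bonded oxygens, and C5 is the middle carbon of an allene with C7 at one end and the dimethyl-substituted C6 at the other. On geometries from B3LYP-D3(BJ)/def2-SVP throughout: electronic energies in the gas phase, with barriers from the reactant at its lowest located minimum. 32.2 kcal/mol at M06-2X/def2-TZVP, 30.7 kcal/mol at ωB97M-V/def2-TZVP: this step's barrier moves by -1.5 kcal/mol between the two. The median move among 85 steps of its class computed alike is -2.7 kcal/mol; eight of ten moves range from -3.8 kcal/mol to -1.9 kcal/mol: this step lies over the upper end of that span. The ωB97M-V/def2-TZVP barrier of a next step computed alike is estimated from its M06-2X/def2-TZVP barrier by adding the class's median, and 1.1 kcal/mol is the allowance: for eight of ten or more of the counted steps the allowance was enough. This step's own barriers, 32.2 kcal/mol at M06-2X/def2-TZVP and 30.7 kcal/mol at ωB97M-V/def2-TZVP, differ by 1.5 kcal/mol; the sum comes to 29.5 kcal/mol with the median, 1.2 kcal/mol away: outside the allowance. This step is itself among the 85 steps counted.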